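Which groups sit on the reacting atoms? The ethoxy member is drawn as `CC(C)/[CH:3]=[S+:8]/[O-:7].CCO[C:6](C)=[CH2:1]>>CCO[C@@:6]1(C)[O:7][S:8][C@@H:3](C(C)C)[CH2:1]1` and the ethyl member as `CC(C)/[CH:3]=[S+:8]/[O-:7].CC[C:6](C)=[CH2:1]>>CC[C@@:6]1(C)[O:7][S:8][C@@H:3](C(C)C)[CH2:1]1`. In both, the dipole is the same molecule, `CC(C)/[CH:3]=[S+:8]/[O-:7]`: C3 carries a hydrogen and an isopropyl group, S8 stands in the middle with a formal positive charge, and O7 stands at the other end with a formal negative charge. The alkene has a methylene end, C1, and a substituted end, C6, which bears a methyl group and the group that varies.

What has to change? C3-C1 forms and O7-C6 forms, which closes a five-membered ring of C1, C3, S8, O7 and C6. C3-S8 drops to a single bond and C1-C6 drops to a single bond. The varied group, ethoxy in one member and ethyl in the other, sits directly on C6, one of the two atoms of the forming bond O7-C6.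

What might that one group do? From these structures the forecaster reasoned that electron density would drain from the alkene toward the dipole as C3 approached C1. It reasoned that positive character would then build on C6. An ethoxy group on C6 should raise the occupied frontier orbital of the alkene and should make C1 more nucleophilic toward C3. Its lone pair should also stabilise the positive character on C6 by donation. An ethyl group would offer only weak donation. The forecaster concluded that the ethoxy member would have the lower barrier and guessed a size for the gap.

Now the barriers. The level is ωB97M-V/def2-TZVP//B3LYP-D3(BJ)/def2-SVP in the gas phase and the energies are given in electronic energy, unless something else is named; a barrier is counted from the separated molecules. The blind forecast that the ethoxy member would have the lower barrier holds: the barrier in electronic energy above the separated molecules at ωB97M-V/def2-TZVP//B3LYP-D3(BJ)/def2-SVP in the gas phase for the ethyl member, 17.0 kcal/mol, is higher than that for the ethoxy member, 15.0 kcal/mol. Turning to the size of the gap, the blind forecast of 4.0 kcal/mol for the gap by which the ethoxy member would lie below the other, both barriers taken in electronic energy above the separated molecules at ωB97M-V/def2-TZVP//B3LYP-D3(BJ)/def2-SVP in the gas phase, came out 2.0 kcal/mol too large, which counts as a hit. In the calculation, the barrier in electronic energy above the separated molecules at ωB97M-V/def2-TZVP//B3LYP-D3(BJ)/def2-SVP in the gas phase of the ethoxy member lies 2.0 kcal/mol below that of the ethyl member.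

How far has each bond come at the saddle point? Charges are IAO charges and bond orders are Wiberg bond orders in the IAO basis, at B3LYP-D3(BJ)/def2-SVP. The transition state is early in both members. The varied group sits on C6, and the bond to ask about now is O7-C6. The share of its change in bond order that O7-C6 has made at the transition state of the ethyl member, 25%, is larger than that at the transition state of the ethoxy member, 16%. At the methylene end the question is C3-C1. There C3-C1 has covered 39% of the way to its product bond order at the transition state of the ethyl member, and C3-C1 has covered 44% of the way to its product bond order at the transition state of the ethoxy member. At the transition state of the ethoxy member, O7-C6 is less advanced than C3-C1.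

Where does the step end? The reaction energy in electronic energy between the separate, relaxed molecules of the two sides at ωB97M-V/def2-TZVP//B3LYP-D3(BJ)/def2-SVP in the gas phase for the ethyl member, -38.2 kcal/mol, is higher than that for the ethoxy member, -39.3 kcal/mol. The calculation that yields the geometries has barriers of its own, and there the barrier in electronic energy above the separated molecules at B3LYP-D3(BJ)/def2-SVP in the gas phase for the ethoxy member, 3.1 kcal/mol, is lower than that for the ethyl member, 6.4 kcal/mol.

Now the charges, beginning at the atom that carries the varied group. The charge on C6 at the transition state of the ethoxy member, 0.27 e, is more positive than that at the transition state of the ethyl member, 0.11 e. At the two ends of the new carbon-carbon bond, the two members are about the same in the charge on C3 and the charge on C1, all at the transition state. The oxygen end of the dipole remains. The charge on O7 at the transition state of the ethoxy member, -0.83 e, is more negative than that at the transition state of the ethyl member, -0.76 e.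

Does the charge on O7 at the transition state go along with the barrier in this pair?

In this pair the lower barrier in electronic energy above the separated molecules at ωB97M-V/def2-TZVP//B3LYP-D3(BJ)/def2-SVP in the gas phase goes with the more negative charge on O7 at the transition state.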